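`c1ccc([N+:9](=[CH2:6])[O-:1])cc1.C[C:7]#[C:5]Br>>C[C:7]1=[C:5](Br)[O:1][N:9](c2ccccc2)[CH2:6]1`

`CC[N+:9](=[CH2:6])[O-:1].C[C:7]#[C:5]Br>>CC[N:9]1[CH2:6][C:7](C)=[C:5](Br)[O:1]1`

The pair shown is made of two reactions of a single class: from left to right as drawn, a 1,3-dipolar cycloaddition of a nitrone to an alkyne each time.

One thing separates the two drawings: the group on N9, a phenyl group in the phenyl member and an ethyl group in the ethyl member. The left-hand side of each reaction holds two molecules. One is the nitrone, whose methylene carbon C6 is double-bonded to N9; N9 carries a positive formal charge, and O1, bonded to N9, carries a negative one. The other is the same alkyne in both members, with a triple bond between C7 and C5, bromine on C5 and a methyl group on C7. The right-hand side holds one uncharged molecule, a ring of five atoms running O1, N9, C6, C7, C5. Two bonds are new there: C6-C7 forms and O1-C5 forms. C6-N9 drops to a single bond, and C7-C5 drops to a double bond. On the left-hand side the changed group stands on the positively charged N9 of the nitrone. On the right-hand side it stands on N9 of the ring, between O1 and C6. On both sides it is bonded directly to an atom whose bonds change, and it is next to neither new bond's own atoms.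

Which member has the lower, that is the more negative, reaction energy is said only for differences above 1.0 kcal/mol; right-hand side less left-hand side, taken between the separate, relaxed molecules of the two sides: that is either member's reaction energy; only the medium changes; the reaction energies stay electronic and at B3LYP-D3(BJ)/def2-SVP; the same structures, those optimised in the gas phase, are used in both media.

In the gas phase the phenyl member shows a reaction energy of -55.6 kcal/mol, the ethyl member one of -51.7 kcal/mol; the difference comes to 3.9 kcal/mol, and the lower value belongs to the phenyl member.

For the reaction energy in a conductor-like polarizable continuum model of acetonitrile the calculation returns -51.5 kcal/mol for the phenyl member and -47.2 kcal/mol for the ethyl member; the two differ by 4.3 kcal/mol, with the phenyl member the lower.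

The difference, the ethyl member's reaction energy less the phenyl member's, is itself a reaction energy: that of a formal exchange, the ethyl member's reaction run forwards and the phenyl member's run backwards.

The shifts from the gas phase to the conductor-like model of acetonitrile are +4.1 kcal/mol (the phenyl member) and +4.5 kcal/mol (the ethyl member); the difference was +3.9 kcal/mol and becomes +4.3 kcal/mol: a change of 0.4 kcal/mol.

The count for this class covers 301 pairs built from 307 reactions: a pair's difference changes by a median of 0.4 kcal/mol, against 5.4 kcal/mol for a reaction energy alone, both as sizes; in eight pairs out of ten the change is 1.0 kcal/mol or less; 193 pairs can be ranked in the gas phase, and in the conductor-like model of acetonitrile the ranking is unchanged in 174, reversed in none and lost, as too close, in 19; that count includes this pair.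

Looking ahead to the next pair of this class, the difference in the conductor-like model of acetonitrile can be put equal to the one in the gas phase, a rule that is off by 1.0 kcal/mol or less eight times out of ten; the lower member stays the lower in 174 of 193 pairs that can be ranked; one reaction energy alone shifts by 5.4 kcal/mol in the median, at least double the 0.4 kcal/mol of a difference; the accuracy of the continuum model is not what these counts test.

The rule, applied to this pair, misses by 0.4 kcal/mol, within the 1.0 kcal/mol allowed; in the gas phase as in the conductor-like model of acetonitrile, the lower reaction energy belongs to the phenyl member.

How often such an estimate holds was counted on some computed cases of the class; for further cases it may hold less often.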